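`c1ccc(C[C@H:4]2[CH:3]=[CH:2][CH2:8]2)cc1>>c1ccc(C/[CH:4]=[CH:3]/[CH:2]=[CH2:8])cc1`

`Fc1ccccc1[C@@H:4]1[CH:3]=[CH:2][CH2:8]1>>Fc1ccccc1/[CH:4]=[CH:3]/[CH:2]=[CH2:8]`

Read from left to right, both reactions drawn here are of one class: each is an electrocyclic ring opening of a cyclobutene.

The same four carbons react in the benzyl member and in the 2-fluorophenyl member: C4, C3, C2 and C8, joined in that order and closed back to C4. Each starting molecule is a cyclobutene, a four-membered carbon ring with one double bond. That double bond lies between C3 and C2, C8 is the ring's methylene, and C4 is the ring carbon that holds a hydrogen and the substituent. In both reactions C4-C8 breaks and the ring is gone. No new bond joins atoms that were apart. The rest of the change is among bonds already there: C4-C3 rises to a double bond, C2-C8 rises to a double bond, and C3-C2 drops to a single bond. The one group that is changed sits on C4, an atom that loses a bond. In the benzyl member it is a benzyl group, a methylene carbon between C4 and a plain phenyl ring. In the 2-fluorophenyl member a benzene ring is bonded straight to C4, with fluorine on the ring carbon next to the point of attachment. Each product is an open-chain diene with a methylene end at C8 and the group still on C4, the C4-C3 double bond drawn trans.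

At 1.0 kcal/mol or less a gap counts as too close to call; both members' barriers are counted from the reactant at its lowest located minimum; both media are asked on one set of geometries, optimised in the gas phase; the numbers compared are electronic energies at B3LYP-D3(BJ)/def2-SVP. The barriers in the gas phase are 33.4 kcal/mol for the benzyl member and 27.4 kcal/mol for the 2-fluorophenyl member; the gap is 6.0 kcal/mol, and the lower barrier is the 2-fluorophenyl member's. In a conductor-like polarizable continuum model of toluene the barrier is 33.2 kcal/mol for the benzyl member and 27.3 kcal/mol for the 2-fluorophenyl member; between the two lies a gap of 5.9 kcal/mol, the 2-fluorophenyl member being the lower. The benzyl member's barrier moves by -0.2 kcal/mol from the gas phase to the conductor-like model of toluene, the 2-fluorophenyl member's by -0.1 kcal/mol: the gap (the 2-fluorophenyl member's barrier less the benzyl member's) goes from -6.0 kcal/mol to -5.9 kcal/mol and so moves by 0.1 kcal/mol. Over 177 counted pairs, made of 120 reactions of this class, the sizes of the moves have these medians: 0.1 kcal/mol for a barrier, 0.1 kcal/mol for a gap; for eight of ten gaps the move is 0.2 kcal/mol or less; where the gap is called in the gas phase, in 110 pairs, the order holds in the conductor-like model of toluene in 108, turns in none and is too close to call in 2; the count holds this pair too. Should a further pair of this class come up, take the gap in the gas phase as the estimate of the gap in the conductor-like model of toluene, usually to within 0.2 kcal/mol; a single barrier moves no further here than a gap: 0.1 kcal/mol in the median against 0.1 kcal/mol; the 0.2 kcal/mol comes from the spread of the gaps' moves and holds nothing of the error of the continuum model. This pair's gap moves by 0.1 kcal/mol, within the 0.2 kcal/mol that eight of ten keep; and the order stands: the lower barrier is the 2-fluorophenyl member's in the gas phase and in the conductor-like model of toluene.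

How often such an estimate holds was counted on some computed cases of the class; for further cases it may hold less often.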